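`CS[C:5](=[S:1])[O:8][CH2:3][CH2:6]O[Si](C)(C)C`

Which atoms make up the ring in which the bonds change? At the saddle point the reacting atoms form a ring of six: H6, S1, C5, O8, C3 and C6, in that order around it, and from C6 back to H6.

What is drawn? The reaction as drawn is `CS[C:5](=[S:1])[O:8][CH2:3][CH2:6]O[Si](C)(C)C>>CS[C:5]([SH:1])=[O:8].C[Si](C)(C)O[CH:6]=[CH2:3]`.

The step drawn here, read from left to right, is a Chugaev elimination.

What is the starting molecule? It is a xanthate ester, `CS[C:5](=[S:1])[O:8][CH2:3][CH2:6]O[Si](C)(C)C`. C5 is its thiocarbonyl carbon: it carries the double-bonded sulfur S1, a methylthio group and the oxygen O8. O8 links C5 to the methylene carbon C3, and C3 is bonded to C6. C6 carries two hydrogens, one of them H6, and a trimethylsilyloxy group.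

What comes out? Two molecules leave the step. One is `CS[C:5](=[O:8])[SH:1]`, in which C5 carries S1, now bearing the former H6, the carbonyl oxygen O8 and the methylthio group. The other is `[CH2:3]=[CH:6]O[Si](C)(C)C`, trimethylsilyl vinyl ether, in which C6 still carries the silyloxy group and C3 is the methylene end of the double bond.

Which bonds change? One bond forms: H6-S1, the new bond from the thione sulfur to the hydrogen that came from C6. Two bonds break: H6-C6 and C3-O8. Three further bonds change their order: C6-C3 rises to a double bond, O8-C5 rises to a double bond, and C5-S1 drops to a single bond. Each of the six bonds around the ring is among these.

What does this step bear at its reacting atoms? On C5 sits the methylthio group, whose sulfur is bonded to a methyl carbon. On C6 sits the trimethylsilyloxy group, its oxygen bonded directly to C6 and its silicon carrying three methyl groups. C3 bears two hydrogens and no further group, and the silyloxy group stands on the carbon next to it. S1 and O8 carry no group of their own in the reactant: S1 is bonded to C5 alone, and O8 to C5 and C3.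

How far a bond has come means the share that it has made of its change in Wiberg bond order between the path's two ends; energies are electronic, at B3LYP-D3(BJ)/def2-SVP, in the gas phase, counted from the minimum at the reactant end of the path. The step has a barrier of 39.3 kcal/mol and a reaction energy of -1.1 kcal/mol. The saddle point in numbers: H6-S1 1.85 Å (bond order 0.29), H6-C6 1.23 Å (bond order 0.60) and C3-O8 2.04 Å (bond order 0.34).

On the mean the three forming and breaking bonds have come 43% of their way at the saddle point; the 110 steps of its class computed alike show a median of 46%, eight of ten between 41% and 50%: this step lies inside that span. Up to a reaction energy of +5.0 kcal/mol, their median, these steps make up the less uphill half, with saddle points at a median of 44%; the other half at 47%: in this class the bonds have come less far at the saddle points of the less uphill steps; this step is of the less uphill half. Beside two other classes computed alike, from the most downhill on, each with its median reaction energy and the median of how far the bonds have come at its saddle points: 78 steps of the kind a Diels-Alder reaction with an alkyne as the dienophile: -54.9 kcal/mol, 29%; 136 steps of the kind a [4+2] cycloaddition of an alpha-oxoketene with a carbonyl compound to a 1,3-dioxin-4-one: -22.6 kcal/mol, 24%; this step's own class, 110 steps: +5.0 kcal/mol, 46%. A next step of this step's class has 5 points to allow for around the class's median: eight of ten or more of its steps keep within that; less far the less uphill that next step is.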